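`C/[CH:9]=[CH:8]\Cl.Clc1ccc([C:5](=[O:6])[O:3][OH:1])cc1`

Start with what you can see on the board. In the alkene, C8 carries a chlorine and a hydrogen, C9 carries a methyl group and a hydrogen, and the two carbons share a double bond. In the peracid, O1 sits at the end of the peroxide unit, bonded to O3 and H1. O3 is joined to the carbonyl carbon C5, which also holds O6 as its double-bonded oxygen and a benzene ring with a chlorine para to C5.

Here is the step as drawn: `C/[CH:9]=[CH:8]\Cl.Clc1ccc([C:5](=[O:6])[O:3][OH:1])cc1>>C[C@@H:9]1[C@H:8](Cl)[O:1]1.Clc1ccc([C:5]([OH:6])=[O:3])cc1`.

As drawn, from left to right, this step is an epoxidation of an alkene by a peracid (the Prilezhaev reaction).

Compare the two sides and you can list the changes: C9-O1, C8-O1 and H1-O6 form, and O1-H1 and O1-O3 break.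

What should you expect from the structures alone? The forecaster reasoned that the chlorine on C8 would make the alkene a poorer nucleophile and would push the barrier up. The forecaster expected the chlorine on the benzene ring to lower the barrier slightly. The forecaster assumed that the density functional would underestimate a barrier of this kind. The forecaster argued that the cleavage of O1-O3 would be the driving change, so O1-O3 should change before C8-O1. The transition state was expected to stand midway between the two ends, central in character. The forecaster judged that all five bond changes would belong to a single transition state, so the path should run in one stage.

Now to the calculation. Unless something else is named, an energy here is an electronic energy at B3LYP-D3(BJ)/def2-SVP in the gas phase and a barrier is counted from the complex of the two partners. Charges are IAO charges and bond orders are Wiberg bond orders in the IAO basis.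

Look at O1 and its partners C9, C8, H1 and O3. At 5% of the stretch of the path in which the bonds change, the electronic energy at B3LYP-D3(BJ)/def2-SVP in the gas phase is 12.8 kcal/mol above the complex of the two partners, with C9-O1 at 2.29 Å (bond order 0.07), C8-O1 at 2.49 Å (0.06), H1-O6 at 1.70 Å (0.11), O1-H1 at 1.00 Å (0.74), O1-O3 at 1.53 Å (0.88).

Where does the transition state lie? 37% of the stretch of the path in which the bonds change lies before the transition state. As to its character, the blind forecast that the transition state would be central does not hold: at the transition state the several forming and breaking bonds stand, on average, at 28% of their change in bond order; under 40% counts as early and over 60% as late, so it is early; the per cent of the stretch measures something else, the place on the way.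

How high is that pass? The calculation gives a barrier of 31.1 kcal/mol above the complex of the two partners, in electronic energy at ωB97M-V/def2-TZVP//B3LYP-D3(BJ)/def2-SVP in the gas phase. Along the path itself there stands a barrier of 21.9 kcal/mol above the complex of the two partners, in electronic energy at B3LYP-D3(BJ)/def2-SVP in the gas phase. The blind forecast of 17.0 kcal/mol for the barrier in electronic energy above the complex of the two partners at B3LYP-D3(BJ)/def2-SVP in the gas phase was 4.9 kcal/mol too low.

Do the bonds change together or one after the other? Along the path C9-O1 changes before C8-O1, and along the path H1-O6 lags behind O1-O3. O1-O3 is half changed at 38% of the stretch of the path in which the bonds change, and C8-O1 is half changed at 65% of that stretch. Now turn to the hydrogen H1: along the path H1-O6 and O1-H1 change together. In the matter of O1-O3 and C8-O1, the blind forecast that O1-O3 would change before C8-O1 along the path holds: along the path O1-O3 changes before C8-O1. For the shape of the whole path, the forecast that the path would run in one stage holds: the path runs in one stage.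

Now follow H1 across to O6 and check on O3 as well. At 99% of the stretch of the path in which the bonds change, the electronic energy at B3LYP-D3(BJ)/def2-SVP in the gas phase is 26.5 kcal/mol below the complex of the two partners, with C9-O1 at 1.44 Å (bond order 0.91), C8-O1 at 1.68 Å (0.81), H1-O6 at 1.00 Å (0.70), O1-H1 at 1.62 Å (0.15), O1-O3 at 2.34 Å (0.02).

The point at 99% of that stretch is not the path's end: its energy stands 26.9 kcal/mol above the minimum at the product end of the path.

The step as a whole carries a -53.4 kcal/mol reaction energy between the minima at the two ends of the path, in electronic energy at B3LYP-D3(BJ)/def2-SVP in the gas phase.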